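Two new bonds have to be made in `CC(=O)[CH:4]=[N+:7]=[N-:2].C1CC1[C:3]#[CH:1]>>CC(=O)[C@@H:4]1[N:7]=[N:2][C:3](C2CC2)=[CH:1]1`: C4-C1 and N2-C3. C4 is the diazo carbon and N2 the end nitrogen of the diazo unit, with N7 between them. C1 is the alkyne carbon that bears hydrogen, and C3 is the alkyne carbon that bears the cyclopropyl ring. C4-N7 drops to a single bond. C1-C3 is triple in the alkyne and double in the product. C4, N7, N2, C3 and C1 end up in one five-membered ring, and C4 keeps its hydrogen and its carbonyl group.

The step drawn here, read from left to right, is a 1,3-dipolar cycloaddition of a diazo compound to an alkyne.

The saddle point and the minima on both sides were optimised at B3LYP-D3(BJ)/def2-SVP. At the saddle point the reacting atoms form a ring of five atoms, and the carbonyl group on C4 is s-trans. Every other level here is a single point on those structures. Two questions stay open: how high is the barrier at each level, and how far does each number differ from the one at the level of the geometry?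

The setting, unless another is named: electronic energy, B3LYP-D3(BJ)/def2-SVP, the gas phase, with a barrier measured from the separated molecules. For this saddle point, the calculation gives a 14.8 kcal/mol barrier in electronic energy above the separated molecules at B3LYP-D3(BJ)/def2-SVP in the gas phase. Across the whole step comes a reaction energy of -46.3 kcal/mol in electronic energy between the separate, relaxed molecules of the two sides at B3LYP-D3(BJ)/def2-SVP in the gas phase.

Now the single points. Two of them share a basis set, so take those as a pair. The saddle point comes out with a 19.5 kcal/mol barrier in electronic energy above the separated molecules at B3LYP/6-31G(d)//B3LYP-D3(BJ)/def2-SVP in the gas phase. The two ends of the step are separated by a reaction energy of -43.4 kcal/mol in electronic energy between the separate, relaxed molecules of the two sides at B3LYP/6-31G(d)//B3LYP-D3(BJ)/def2-SVP in the gas phase. As for the shift, in electronic energy in the gas phase, the change from B3LYP-D3(BJ)/def2-SVP to B3LYP/6-31G(d)//B3LYP-D3(BJ)/def2-SVP raises the barrier, counted from the separated molecules, by 4.7 kcal/mol.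

What about the other member of the pair? Here the saddle point has a 16.6 kcal/mol barrier in electronic energy above the separated molecules at M06-2X/6-31G(d)//B3LYP-D3(BJ)/def2-SVP in the gas phase, and the step has a reaction energy of -51.5 kcal/mol in electronic energy between the separate, relaxed molecules of the two sides at M06-2X/6-31G(d)//B3LYP-D3(BJ)/def2-SVP in the gas phase. For this one too the shift matters, and in electronic energy in the gas phase, the change from B3LYP-D3(BJ)/def2-SVP to M06-2X/6-31G(d)//B3LYP-D3(BJ)/def2-SVP raises the barrier, counted from the separated molecules, by 1.8 kcal/mol.

One level remains, and it uses the same basis set as the geometry's own level. Its saddle point carries a 14.0 kcal/mol barrier in electronic energy above the separated molecules at PBE0-D3(BJ)/def2-SVP//B3LYP-D3(BJ)/def2-SVP in the gas phase. The step as a whole comes to a reaction energy of -55.1 kcal/mol in electronic energy between the separate, relaxed molecules of the two sides at PBE0-D3(BJ)/def2-SVP//B3LYP-D3(BJ)/def2-SVP in the gas phase. Last, the shift: in electronic energy in the gas phase, the change from B3LYP-D3(BJ)/def2-SVP to PBE0-D3(BJ)/def2-SVP//B3LYP-D3(BJ)/def2-SVP moves the barrier, counted from the separated molecules, by 0.8 kcal/mol: the two values count as about the same.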